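In `C[C:5]1([CH2:7][NH2:4])CC1NN>>[NH2+:4]=[CH-:7].C[CH:5]1CC1NN`, one bond is to be made, C5-H7, and two are to be broken, C7-H7 and C5-C7. The steps classed with this one are steps that start from one molecule, taken from two public data sets and computed anew; they share one pattern of bonds with it: a carbon-hydrogen bond forms, a carbon-carbon bond breaks, a carbon-hydrogen bond breaks and a carbon-nitrogen single bond becomes a double bond. For the class it counts which bonds change and which of them share an atom, nothing else in the molecule; no member has more than 10 non-hydrogen atoms. The reactant `C[C:5]1([CH2:7][NH2:4])CC1NN` is a cyclopropane with substituents on two of its three ring carbons. C5 is a ring carbon with no hydrogen of its own: it bears a methyl group and the aminomethyl group, whose carbon is C7. C7 carries H7, one further hydrogen and the amino nitrogen N4, which has two hydrogens. A second ring carbon bears a hydrazinyl group, and the third is a methylene. The aminomethyl carbon C7 leaves the ring carbon C5 with N4 attached and without H7, and C7-N4 rises to a double bond. At the saddle point, C5, C7 and H7 form a ring of three atoms, and N4 lies outside it. Two molecules result. In `C[CH:5]1CC1NN`, C5 bears the former H7 in place of the aminomethyl group. In `[CH-:7]=[NH2+:4]`, C7 has one hydrogen and a formal negative charge, and N4 has two hydrogens and a formal positive charge. Electronic energies in the gas phase, barriers from the minimum at the reactant end of the path; both levels on geometries from B3LYP-D3(BJ)/def2-SVP. At B3LYP/def2-SVP this step's barrier is 74.1 kcal/mol, at B3LYP-D3(BJ)/def2-SVP 73.9 kcal/mol: a move by -0.2 kcal/mol. That move has a median of 0.0 kcal/mol in its class (94 steps computed alike) and runs from -0.5 kcal/mol to +0.4 kcal/mol in eight of ten: this step lies inside that span. The class's median move is small, 0.0 kcal/mol, so it is the allowance that counts; for a next step of this class computed alike, add the class's median to its barrier at B3LYP/def2-SVP and allow 0.5 kcal/mol either way for the barrier at B3LYP-D3(BJ)/def2-SVP: in the class itself that held for eight of ten or more of the steps. For this step the sum of 74.1 kcal/mol and the median is 74.1 kcal/mol; the barrier at B3LYP-D3(BJ)/def2-SVP is 73.9 kcal/mol, 0.2 kcal/mol away, within the allowance; without the median the distance is 0.2 kcal/mol. This step belongs to the 94 steps counted. B3LYP-D3(BJ)/def2-SVP puts this step's barrier too low: on the same geometries ωB97M-V/def2-TZVP gives 81.5 kcal/mol.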